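The single change: `C[C:8](=[O:9])/[CH:2]=[CH:3]\[O:7][C:1](=O)c1ccncc1` has a 4-pyridyl ring on C1 where `C[C:8](=[O:9])/[CH:2]=[CH:3]\[O:7][CH:1]=O` has a hydrogen. The rest of the molecule is shared: C1 is double-bonded to an oxygen and single-bonded to O7, O7 is joined to C3, C3 is double-bonded to C2, C2 is joined to C8, and C8 carries a methyl group and a carbonyl oxygen, O9.

Here is the step as drawn for the 4-pyridyl member: `C[C:8](=[O:9])/[CH:2]=[CH:3]\[O:7][C:1](=O)c1ccncc1>>C/[C:8]([O:9][C:1](=O)c1ccncc1)=[CH:2]/[CH:3]=[O:7]`. The hydrogen member does the same thing: `C[C:8](=[O:9])/[CH:2]=[CH:3]\[O:7][CH:1]=O>>C/[C:8]([O:9][CH:1]=O)=[CH:2]/[CH:3]=[O:7]`. Reading the two sides, the acyl carbon C1 leaves O7 and ends up on O9: O9-C1 forms and O7-C1 breaks. The chain between the two oxygens shifts as well: C8-C2 rises to a double bond, C3-O7 rises to a double bond, O9-C8 drops to a single bond and C2-C3 drops to a single bond. The varied group stands directly on C1, the atom shared by the bond that forms and the bond that breaks.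

What does swapping the hydrogen for the ring do to the barrier? How long are the two carbon-oxygen bonds at C1 in each transition state? What charge does C1 carry there, and where does each reaction end?

Start with the barrier, and with how it is counted: barriers are counted from the reactant at its lowest located minimum; unless something else is named they are given in electronic energy, in the gas phase, at ωB97M-V/def2-TZVP//B3LYP-D3(BJ)/def2-SVP. In the calculation, from the hydrogen member to the 4-pyridyl member the barrier in electronic energy above the reactant at its lowest located minimum at ωB97M-V/def2-TZVP//B3LYP-D3(BJ)/def2-SVP in the gas phase goes up by 3.2 kcal/mol, from 15.9 kcal/mol to 19.1 kcal/mol.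

Now to the two transition states, where the bonds at C1 are the next thing to measure. The bond orders are of Wiberg's kind, in the IAO basis and the charges are IAO charges, at B3LYP-D3(BJ)/def2-SVP. In the optimised structures, O9-C1 at the transition state of the hydrogen member, 1.71 Å, and O7-C1, 1.70 Å, are about the same. Next, O9-C1 at the transition state of the 4-pyridyl member, 1.73 Å, and O7-C1, 1.73 Å, are about the same, and at the transition state of the 4-pyridyl member, O7-C1 and O9-C1 are about equally far along. Set side by side, the two members are about the same in the O9-C1 distance, the O7-C1 distance, the charge on O9 and the charge on O7, all at the transition state. As for the place on the path, the transition state is central in both members.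

The varied group is attached at C1, and the charge there is the next thing to read. At this atom, the charge on C1 at the transition state of the 4-pyridyl member, 0.53 e, is more positive than that at the transition state of the hydrogen member, 0.42 e.

The products have C1 on O9 and a new carbonyl at C3. How do the two ends compare with their starting compounds? The reaction energy in electronic energy between the separate, relaxed molecules of the two sides at ωB97M-V/def2-TZVP//B3LYP-D3(BJ)/def2-SVP in the gas phase for the hydrogen member, 2.7 kcal/mol, is lower than that for the 4-pyridyl member, 5.4 kcal/mol.

For a second look at the two barriers, the barrier in electronic energy above the reactant at its lowest located minimum at B3LYP-D3(BJ)/def2-SVP in the gas phase for the hydrogen member, 14.5 kcal/mol, is lower than that for the 4-pyridyl member, 18.2 kcal/mol.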